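Take the two partners as you find them on the page, and start with what sits on the atoms that will react. In `CCC[C:4]#[N+:9][S-:3]` a propyl chain hangs on C4. C4 is triple-bonded to N9, which bears a positive charge, and N9 carries S3, which bears a negative charge and has no other neighbour. In `c1coc([CH:5]=[CH2:6])n1` you have two carbons joined by a double bond. C6 is the bare methylene end. C5 carries one hydrogen and a five-membered ring holding one oxygen and one nitrogen, attached through the ring carbon that lies between those two atoms.

Written out in full, the step is `CCC[C:4]#[N+:9][S-:3].c1coc([CH:5]=[CH2:6])n1>>CCC[C:4]1=[N:9][S:3][C@H:5](c2ncco2)[CH2:6]1`. As drawn, from left to right, this step is a 1,3-dipolar cycloaddition of a nitrile sulfide to an alkene.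

What has to change? Compare the two sides. The drawn product has a new five-membered ring, and the formal charges of the left side are gone. Walk round that ring and you meet C4, N9, S3, C5 and C6. Two bonds form, C4-C6 and S3-C5. C6-C5 drops to a single bond. C4-N9 is drawn triple on the left and double on the right. The propyl chain stays on C4, and the other ring stays on C5.

So you have some questions to carry along. How high is the barrier? Where on the path does the transition state lie? Do the two new bonds grow together or one after the other? Does the path fall into stages?

You need two conventions for the numbers to mean anything. The level is B3LYP-D3(BJ)/def2-SVP in the gas phase and the energies are given in electronic energy, unless something else is named; a barrier is counted from the complex of the two partners. The bond orders are of Wiberg's kind, in the IAO basis and the charges are IAO charges.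

Begin near the reactant end, and keep your eye on the two gaps that must close, the one from C4 to C6 and the one from S3 to C5. 2% into the stretch of the path in which the bonds change, the electronic energy at B3LYP-D3(BJ)/def2-SVP in the gas phase stands at 4.0 kcal/mol above the complex of the two partners; C4-C6 is 2.63 Å long (bond order 0.06), S3-C5 is 3.06 Å long (0.06).

Now look at the top of the climb. Where does it stand? The transition state comes at 29% of the stretch of the path in which the bonds change. Judged by how far the bond changes have come, the transition state is early. And how high is it? In the calculation, the climb comes out as an 8.4 kcal/mol barrier in electronic energy above the complex of the two partners at B3LYP-D3(BJ)/def2-SVP in the gas phase. Beside it stands a 12.2 kcal/mol barrier in electronic energy above the complex of the two partners at ωB97M-V/def2-TZVP//B3LYP-D3(BJ)/def2-SVP in the gas phase.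

What about the two new bonds? Along the path C4-C6 changes before S3-C5. You can give each of them a place on the stretch. C4-C6 reaches half of its change at 38% of the stretch of the path in which the bonds change, and S3-C5 reaches half of its change at 54% of that stretch. Does the path break into stages here? The path has a single stage.

Now go to the last point we will look at, and take the same two gaps again. 98% into the stretch of the path in which the bonds change, the electronic energy at B3LYP-D3(BJ)/def2-SVP in the gas phase stands at 27.3 kcal/mol below the complex of the two partners; C4-C6 is 1.53 Å long (bond order 0.98), S3-C5 is 2.10 Å long (0.81). The point at 98% of that stretch is not the path's end: its energy stands 5.9 kcal/mol above the minimum at the product end of the path. The calculation gives the step a -33.2 kcal/mol reaction energy in electronic energy between the minima at the two ends of the path at B3LYP-D3(BJ)/def2-SVP in the gas phase. This step's reaction energy is better taken from ωB97M-V/def2-TZVP, which on the same geometries gives -42.5 kcal/mol.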